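In `C/[C:3](CC#N)=[S+:4]\[O-:7]` the carbon C3 carries a methyl group and a cyanomethyl group and is doubly bonded to S4, which also holds O7; S4 bears the formal positive charge and O7 the formal negative one. In `[CH:9]#[C:2]C(F)(F)F` the triple bond joins C2, which carries the trifluoromethyl group, to C9, which carries a hydrogen. C3 and O7 are the two ends that can reach the alkyne, and each alkyne carbon can meet either of them. Two products are drawn for this pair of molecules, each with a five-membered ring of C3, S4, O7, C2 and C9. On the path named substituted carbon at carbon, C3-C2 and O7-C9 form: `C/[C:3](CC#N)=[S+:4]\[O-:7].FC(F)(F)[C:2]#[CH:9]>>C[C@:3]1(CC#N)[S:4][O:7][CH:9]=[C:2]1C(F)(F)F`. On the path named substituted carbon at oxygen, C3-C9 and O7-C2 form: `C/[C:3](CC#N)=[S+:4]\[O-:7].FC(F)(F)[C:2]#[CH:9]>>C[C@@:3]1(CC#N)[S:4][O:7][C:2](C(F)(F)F)=[CH:9]1`. On both paths C3-S4 drops to a single bond and C2-C9 drops to a double bond.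

The forecaster reasoned that C3 would act as the nucleophilic end of the dipole and would seek C9, the unsubstituted end of the alkyne; that premise is probably mistaken, as the nucleophilic end of a sulfine like this one is normally the oxygen. The forecaster argued that O7 would then close the ring at C2. The forecaster judged that joining C3, with its two groups, to the carbon holding the trifluoromethyl group would be unfavourable at the forming carbon-carbon bond. The forecaster expected that the substituted carbon at oxygen path would have the lower barrier, and that a clear gap would separate the two barriers.

The level is ωB97M-V/def2-TZVP//B3LYP-D3(BJ)/def2-SVP in the gas phase and the energies are given in electronic energy, unless something else is named; a barrier is counted from the separated molecules. As to the ordering of the two barriers, the blind forecast that the substituted carbon at oxygen path would have the lower barrier does not hold: the barrier in electronic energy above the separated molecules at ωB97M-V/def2-TZVP//B3LYP-D3(BJ)/def2-SVP in the gas phase on the substituted carbon at carbon path, 19.9 kcal/mol, is lower than that on the substituted carbon at oxygen path, 21.9 kcal/mol. The blind forecast of 2.5 kcal/mol for the gap by which the substituted carbon at oxygen path would lie below the other, both barriers taken in electronic energy above the separated molecules at ωB97M-V/def2-TZVP//B3LYP-D3(BJ)/def2-SVP in the gas phase, came out 4.5 kcal/mol too large.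

The geometries of the two saddle points come next, each with the reacting atoms in a ring of five atoms. Charges are IAO charges and bond orders are Wiberg bond orders in the IAO basis, at B3LYP-D3(BJ)/def2-SVP. For the bonds forming at C2 and C9, the optimised saddle point shows 2.37 Å for C3-C2 and 2.01 Å for O7-C9 at the transition state of the substituted carbon at carbon path. O7-C9 and C3-C2 are about equally far along at the transition state of the substituted carbon at carbon path. The alkyne carbons there carry -0.18 e on C2 at the transition state of the substituted carbon at carbon path and -0.06 e on C9. The rival saddle point has 2.25 Å for C3-C9 and 2.11 Å for O7-C2 at the transition state of the substituted carbon at oxygen path. Its alkyne carbons carry -0.21 e on C9 and -0.02 e on C2. Across the pair, the transition state is early in both paths, and the two paths are about the same in the charge on C3 and the charge on O7, all at the transition state.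

With both saddle points in hand, the barrier in electronic energy above the separated molecules at ωB97M-V/def2-TZVP//B3LYP-D3(BJ)/def2-SVP in the gas phase of the substituted carbon at oxygen path lies 2.0 kcal/mol above that of the substituted carbon at carbon path. The substituted carbon at carbon path is favoured over the substituted carbon at oxygen path, of the paths computed. For the two five-membered products, the reaction energy in electronic energy between the separate, relaxed molecules of the two sides at ωB97M-V/def2-TZVP//B3LYP-D3(BJ)/def2-SVP in the gas phase on the substituted carbon at carbon path, -57.4 kcal/mol, is lower than that on the substituted carbon at oxygen path, -54.3 kcal/mol. With the energies taken from the geometry optimisations, the barrier in electronic energy above the separated molecules at B3LYP-D3(BJ)/def2-SVP in the gas phase on the substituted carbon at carbon path, 9.3 kcal/mol, is lower than that on the substituted carbon at oxygen path, 12.7 kcal/mol.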